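The bonds to be made and broken in `N[C:2](O)([CH:7]=O)[CH2:6][CH3:8]>>N[C:2](O)=[CH2:6].O=[CH:7][CH3:8]` are named by their labels: C8-C7 forms, C2-C7 breaks and C6-C8 breaks. The steps of its class are taken from two public data sets and computed anew: those in which the same pattern of bonds between the same elements forms, breaks and changes in order. The reactant `[CH3:8][CH2:6][C:2](N)(O)[CH:7]=O` is an open-chain aldehyde without a ring and without a formal charge. Its reacting centre is C2, a carbon that bears no hydrogen and holds four groups: an amino group, a hydroxyl group, the formyl carbon C7 and the methylene carbon C6. C6 belongs to an ethyl group, whose terminal methyl carbon is C8. C7 carries one hydrogen and a doubly bonded oxygen. As drawn, the carbon-oxygen double bond of the formyl group stays intact, the amino and hydroxyl groups remain on C2, and every hydrogen remains on the atom that bears it in the reactant. The four reacting atoms are therefore all carbons, and the methyl carbon C8 exchanges its partner C6 for C7. At the saddle point the reacting atoms C2, C6, C8 and C7 form a ring of four atoms. In the same step C2-C6 rises to a double bond. One molecule gives two neutral molecules. The first is `[CH2:6]=[C:2](N)O`, an enol in which C2 keeps its amino and hydroxyl groups and C6 is a methylene end. The second is `[CH3:8][CH:7]=O`, acetaldehyde, in which the formyl carbon C7 now bears the methyl carbon C8. Gas phase, electronic energies, barriers from the minimum at the reactant end of the path; the geometries come from B3LYP-D3(BJ)/def2-SVP. 0.0 kcal/mol: by so much this step's barrier moves from B3LYP/def2-SVP, 88.4 kcal/mol, to B3LYP-D3(BJ)/def2-SVP, 88.4 kcal/mol. Among the 413 steps of its class computed alike the median move is -0.5 kcal/mol; between -1.3 kcal/mol and +0.1 kcal/mol lie eight of ten: this step lies inside that span. Between B3LYP/def2-SVP and B3LYP-D3(BJ)/def2-SVP the class's median move is small, -0.5 kcal/mol: on a next step of this class computed alike it is the allowance that counts: 0.8 kcal/mol around the barrier at B3LYP/def2-SVP with the median added, as in eight of ten or more of these steps. For this step too the sum came within the allowance: 87.9 kcal/mol, 0.5 kcal/mol from its barrier at B3LYP-D3(BJ)/def2-SVP; with nothing added the two barriers lie 0.0 kcal/mol apart; this step is itself among the 413 steps counted.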